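The difluoromethyl member runs `C[BH-:8](C)[N+:5](C(F)F)=[C:3](C)C>>C[B:8](C)[N:5](C(F)F)[CH:3](C)C`, and the propyl member runs `CCC[N+:5]([BH-:8](C)C)=[C:3](C)C>>CCC[N:5]([B:8](C)C)[CH:3](C)C`. As drawn, from left to right, either reaction is a hydride shift from boron to carbon in the Lewis adduct of a borane and an imine.

What stays the same in both is the reacting core. B8 carries two methyl groups and the hydrogen H8, and it is bonded to N5. N5 is joined by a double bond to C3, and C3 carries two methyl groups of its own. As drawn, B8 bears a formal negative charge and N5 a formal positive one. The change of bonds is also the same in both: H8-C3 forms, B8-H8 breaks, and C3-N5 drops to a single bond.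

The one group that differs is the third substituent on N5. In the difluoromethyl member it is a difluoromethyl group, a single carbon bearing two fluorines and one hydrogen; in the propyl member it is an unbranched propyl chain. This group stands next to both B8 and C3, the atoms that lose and gain H8, and it stays on N5 throughout. In each product the formal charges are gone. C3 is now the central carbon of an isopropyl group on N5, and B8 has three bonds, to N5 and its two methyl groups.

The geometries come from B3LYP-D3(BJ)/def2-SVP for both levels; the kind of energy and the medium stay the same throughout: electronic energy, in the gas phase; no lower barrier is named where the two lie within 1.0 kcal/mol; the zero of both barriers is the reactant at its lowest located minimum.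

The difluoromethyl member's barrier stands at 22.4 kcal/mol and the propyl member's at 26.2 kcal/mol at M06-2X/def2-TZVP, a gap of 3.8 kcal/mol with the difluoromethyl member as the lower.

The difluoromethyl member comes to a barrier of 21.4 kcal/mol at ωB97M-V/def2-TZVP, the propyl member to one of 25.3 kcal/mol, a gap of 3.9 kcal/mol with the difluoromethyl member as the lower.

With the change of level the difluoromethyl member's barrier moves by -1.0 kcal/mol and the propyl member's by -0.9 kcal/mol; the gap, the propyl member's barrier less the difluoromethyl member's, goes from +3.8 kcal/mol to +3.9 kcal/mol: a move of 0.1 kcal/mol.

Across 115 counted pairs of 80 reactions in this class, the same change of level moves a barrier by 0.5 kcal/mol in the median and a pair's gap by 0.4 kcal/mol, sizes without sign; eight of ten gaps move by 0.8 kcal/mol or less; counted over the 73 pairs whose gap is called at M06-2X/def2-TZVP: the same order at ωB97M-V/def2-TZVP in 70, the other order in none, too close to call in 3; this pair is one of those counted.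

For a further pair of this class, the gap at M06-2X/def2-TZVP carries over to ωB97M-V/def2-TZVP as it is, within 0.8 kcal/mol in eight cases of ten; a single barrier moves further, though by less than twice as much: 0.5 kcal/mol in the median against 0.4 kcal/mol; these numbers are on the change of level alone, not on how true either level is.

Worked on this pair: a move of 0.1 kcal/mol, within the 0.8 kcal/mol that eight of ten keep; the order of the two holds, with the difluoromethyl member the lower at M06-2X/def2-TZVP as at ωB97M-V/def2-TZVP.

How often such an estimate holds was counted on some computed cases of the class; for further cases it may hold less often.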